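What are the barrier and the transition state of the step `O=[C:1]1[CH2:8][C:5](c2ccncc2)=[C:9](Cl)[CH2:4][O:2]1>>O=[C:1]=[O:2].Cl[C:9]([C:5](c1ccncc1)=[CH2:8])=[CH2:4]`?

The forecaster thought that the ring would shed carbon dioxide and leave a diene. The drawn ring has six atoms: C1, O2, C4, C9, C5 and C8. C1 is the carbonyl carbon of the ester group and is joined to O2 and C8. O2 is joined to the methylene carbon C4, and C4 is joined to C9, which bears the chlorine. C9 is joined by a double bond to C5, which bears the pyridyl group, and C5 is joined to the methylene carbon C8, which completes the ring.

The step drawn here, read from left to right, is a retro-hetero-Diels-Alder loss of carbon dioxide from a 3,6-dihydro-2-pyranone to a diene.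

Two bonds break, C8-C1 and C4-O2. C8-C5 rises to a double bond, C9-C4 rises to a double bond and O2-C1 rises to a double bond, while C5-C9 drops to a single bond. The departing molecule holds C1, O2 and the carbonyl oxygen. The diene keeps C4, C9, C5 and C8 with the chlorine and the pyridyl group.

The forecaster reasoned that the cyclic ester would be a stable molecule and that two sigma bonds would have to weaken at once on the way up. The pyridyl group on C5 should ease the climb by conjugating with the forming diene, and the chlorine on C9 should do the same at C4. The forecaster argued that the ester oxygen would already be partly engaged with the carbonyl group. C4-O2 was expected to be the weaker bond and to stretch considerably, with the chlorine on C9 steadying charge developing at C4, though that role for the chlorine is probably mistaken: on the middle carbon of an allyl unit it withdraws inductively and cannot steady a positive charge by resonance. C8-C1 should also lengthen clearly, since both ring bonds would have to be well broken for the diene to form. The forecaster reasoned that the step would be endothermic, so the transition state should lie toward the product side and be late.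

Now the calculation. On the conventions, the level is B3LYP-D3(BJ)/def2-SVP in the gas phase and the energies are given in electronic energy, unless something else is named; a barrier is counted from the reactant at its lowest located minimum. The overall step carries a reaction energy of 2.9 kcal/mol in electronic energy between the separate, relaxed molecules of the two sides at B3LYP-D3(BJ)/def2-SVP in the gas phase.

The climb to the saddle point comes next, and the same geometries serve three further levels. The first of them yields a barrier in electronic energy above the reactant at its lowest located minimum at B3LYP-D3(BJ)/def2-TZVP//B3LYP-D3(BJ)/def2-SVP in the gas phase that comes to 40.3 kcal/mol. The second yields a barrier in electronic energy above the reactant at its lowest located minimum at ωB97X-D/6-311+G(d,p)//B3LYP-D3(BJ)/def2-SVP in the gas phase that comes to 46.7 kcal/mol. The third yields a barrier in electronic energy above the reactant at its lowest located minimum at ωB97X-D/def2-TZVP//B3LYP-D3(BJ)/def2-SVP in the gas phase that comes to 48.0 kcal/mol. The barrier asked for is a barrier in electronic energy above the reactant at its lowest located minimum at B3LYP-D3(BJ)/def2-SVP in the gas phase that comes to 43.5 kcal/mol. The blind forecast of 40.0 kcal/mol for the barrier in electronic energy above the reactant at its lowest located minimum at B3LYP-D3(BJ)/def2-SVP in the gas phase came out 3.5 kcal/mol too low.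

A surrounding medium can be added to that figure. Taking the first continuum case, going from the gas phase to a conductor-like polarizable continuum model of acetonitrile at B3LYP-D3(BJ)/def2-SVP, in electronic energy, lowers the barrier, counted from the reactant at its lowest located minimum, by 1.9 kcal/mol. The second case is a different medium: going from the gas phase to a conductor-like polarizable continuum model of toluene at B3LYP-D3(BJ)/def2-SVP, in electronic energy, moves the barrier, counted from the reactant at its lowest located minimum, by 1.0 kcal/mol, which counts as about the same.

The geometry of the saddle point is the other part of the question, and the carbon-carbon side of the ring comes up here. The path begins with C8-C1 at 1.52 Å at the reactant end of the path and passes through C8-C1 at 1.77 Å at the transition state. The forecast of 2.20 Å for C8-C1 came out 0.43 Å too long.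

For the oxygen side of the ring, the optimised structures have C4-O2 at 1.42 Å at the reactant end of the path and C4-O2 at 2.18 Å at the transition state. The forecast of 2.10 Å for C4-O2 came out 0.08 Å too short, which counts as a hit.

By bond order is meant the Wiberg bond order in the IAO basis, by charge the IAO charge. Of the two breaking bonds, the saddle point has C8-C1 with a bond order of 0.61 at the transition state and C4-O2 with a bond order of 0.29. On the forming side stand C8-C5 with a bond order of 1.27, C9-C4 with a bond order of 1.49 and O2-C1 with a bond order of 1.51. The ring bond between the two substituted carbons comes with C5-C9 with a bond order of 1.33.

As to the course of the reaction, the path runs in one stage. Along the path C4-O2 changes before C8-C1. Taking each breaking bond in turn, C8-C1 stands at 37% of its change in bond order at the transition state, and C4-O2 stands at 69% of its change in bond order. The two breaking bonds have made 53% of their change in bond order on average. The blind forecast that the transition state would be late does not hold: the saddle point is central.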